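Start with the groups on the reacting atoms, and keep the drawing in front of you: `c1cncc(/[CH:3]=[CH:5]/[CH2:1][B:2]2OCCO2)c1>>c1cncc([C@@H:3]([CH:5]=[CH2:1])[B:2]2OCCO2)c1`. The step drawn here, read from left to right, is a 1,3-borotropic shift of an allylboron compound. What is the reactant? It is a chain of three carbons, C3, C5 and C1, with a pyridine ring at one end and a boron ring at the other. What sits on C3? It carries one hydrogen and the pyridine ring, joined through the ring carbon meta to the nitrogen. C3 is double-bonded to C5, which bears one hydrogen, and the pyridine ring and C1 stand trans across that double bond. And on C1? This methylene carbon holds B2, part of a five-membered dioxaborolane ring of boron, two oxygens and two carbons. Now turn to the product side. B2-C3 is the new bond and B2-C1 is gone: boron passes from C1 to C3. C1-C5 rises to a double bond, and C5-C3 drops to a single bond. You now find C1 as the terminal methylene of a vinyl group on C3. What does C3 hold in the product? It holds a hydrogen, the pyridine ring, the boron ring and that vinyl group, and the drawing gives this carbon one defined configuration. Reaction energies are differences between the reactant and the product, each at its lowest located minimum; the two levels differ in how the energy is computed, not in the structures: the geometries are those of B3LYP-D3(BJ)/def2-SVP; the energies are electronic, in the gas phase. From B3LYP/def2-SVP to B3LYP-D3(BJ)/def2-SVP this step's reaction energy goes from 8.0 kcal/mol to 6.0 kcal/mol; the shift is -2.0 kcal/mol. Over 211 counted steps of this class, shifts run from -2.9 kcal/mol to -0.8 kcal/mol in eight cases of ten, with a median of -1.9 kcal/mol; among those counted, this step lies inside that span. With a further step of this class in hand, the estimate of the reaction energy at B3LYP-D3(BJ)/def2-SVP is the value at B3LYP/def2-SVP less 1.9 kcal/mol, with a margin of 1.1 kcal/mol, that span's farthest reach from its median; the margin tells how well the one level can stand in for the other in this class, not how accurate either is. This step by the rule: 8.0 kcal/mol less 1.9 kcal/mol comes to 6.1 kcal/mol, against 6.0 kcal/mol at B3LYP-D3(BJ)/def2-SVP, a gap of 0.1 kcal/mol, inside the margin.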